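`CC(C)(C(F)(F)F)[C:7]#[CH:1].C[BH:3]C>>CC(C)(C(F)(F)F)/[CH:7]=[CH:1]/[B:3](C)C`

`CCC(C)(C)[C:7]#[CH:1].C[BH:3]C>>CCC(C)(C)/[CH:7]=[CH:1]/[B:3](C)C`

The two reactions shown share their class: either one, taken from left to right as drawn, is a hydroboration of an alkyne by a free monomeric borane, boron and hydrogen adding to one side over four centres.

The single change between the two reactions is one group: the trifluoromethyl member carries a trifluoromethyl group where the ethyl member carries an ethyl group. On the left-hand side of each reaction stand two molecules, a terminal alkyne and dimethylborane. The triple bond of the alkyne joins the terminal carbon C1 to C7, and C7 is bonded to a quaternary carbon that bears two methyl groups and the changed group. In the borane, B3 bears two methyl groups and H3. On the right-hand side of each reaction stands one molecule, an alkenylborane, in which C1 and C7 are joined by a double bond. This side has two bonds that the left-hand side lacks: C1-B3 and C7-H3. The bond that is gone is B3-H3. For both members these changes are the same. The changed group is bonded to the quaternary carbon next to C7, one atom removed from C7, and it stands there on both sides of each reaction.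

The reaction energies compared are electronic ones, for the gas phase; lower means further towards the negative; at 1.0 kcal/mol or less apart, two reaction energies are too close to call; right-hand side less left-hand side, taken between the separate, relaxed molecules of the two sides: that is either member's reaction energy; at neither level is a structure relaxed again: reactants and products stand as optimised at B3LYP-D3(BJ)/def2-SVP.

The trifluoromethyl member's reaction energy at B3LYP-D3(BJ)/def2-SVP amounts to -55.7 kcal/mol, the ethyl member's to -53.9 kcal/mol: the trifluoromethyl member is lower in reaction energy by 1.8 kcal/mol.

The reaction energies at ωB97M-V/def2-TZVP are -52.0 kcal/mol (the trifluoromethyl member) and -50.2 kcal/mol (the ethyl member); the difference comes to 1.8 kcal/mol, and the lower value belongs to the trifluoromethyl member.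

The difference, the ethyl member's reaction energy less the trifluoromethyl member's, is itself a reaction energy: that of a formal exchange, the ethyl member's reaction run forwards and the trifluoromethyl member's run backwards.

The step from B3LYP-D3(BJ)/def2-SVP to ωB97M-V/def2-TZVP changes the reaction energy of the trifluoromethyl member by +3.7 kcal/mol and that of the ethyl member by +3.7 kcal/mol: the difference stays at +1.8 kcal/mol, the same to the tenth.

Within the class (75 counted pairs from 50 reactions), a pair's difference changes by a median of 0.3 kcal/mol, against 3.6 kcal/mol for a reaction energy alone, both as sizes; in eight pairs out of ten the change is 0.7 kcal/mol or less; for the 50 pairs that can be ranked at B3LYP-D3(BJ)/def2-SVP, the ranking at ωB97M-V/def2-TZVP is the same in 47, reversed in none and too close to call in 3; this pair was itself counted.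

On a further pair from this class, take the difference as it stands at B3LYP-D3(BJ)/def2-SVP and use that value at ωB97M-V/def2-TZVP: eight pairs out of ten stay within 0.7 kcal/mol; the ranking is kept in 47 of 50 ranked pairs; the 0.3 kcal/mol of a difference compares with 3.6 kcal/mol for a reaction energy on its own: at least double; whether either level is right in itself, these counts do not say.

In this pair the difference is the same to the tenth at both settings, within the rule's 0.7 kcal/mol; the trifluoromethyl member stays the lower member, at B3LYP-D3(BJ)/def2-SVP and at ωB97M-V/def2-TZVP.

How often such an estimate holds was counted on some computed cases of the class; for further cases it may hold less often.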